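`[Pd+:3]<-1<-2(<-[P:2](C)(c3ccccc3[P:4]2(C)C)C)([c:5]2ccc3OCC(=Cc3c2)/C=C/c2cccnc2)<-[CH2:1]=[CH:6]1C#N`

Both sides of the step keep a lot. P2 and P4 stay on Pd3. Their benzene ring stays between them. The nitrile stays on C6. The aryl ring keeps its fused oxygen ring and its chain ending in a pyridine. I write the step down and read it. `[Pd+:3]<-1<-2(<-[P:2](C)(c3ccccc3[P:4]2(C)C)C)([c:5]2ccc3OCC(=Cc3c2)/C=C/c2cccnc2)<-[CH2:1]=[CH:6]1C#N>>[Pd+:3]<-1<-23(<-[P:4](C)(c4c(cccc4)[P:2]1(C)C)C)<-[c:5]1(ccc4c(C=C(CO4)/C=C/c4cccnc4)[cH]12)[CH2:1][C@H:6]3C#N`

The step is an insertion of an alkene into a bond between cationic palladium and an aryl carbon. I look at the metal first. In the starting complex Pd3 holds bis(dimethylphosphino)benzene. The other places on Pd3 go to the aryl carbon C5 and to the alkene, held side-on through C1 and C6. C1 is a methylene, and C6 carries the nitrile. A neural network potential named OrbMol v2 provided the energies and geometries. The complex bears one positive charge in all, and the counterion was left out.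

Now I mark the atoms that move. As drawn, C5-C1 forms, Pd3-C1 breaks, C6-C1 drops from a double to a single bond and Pd3-C5 loosens. In the product drawing, C6 sits on Pd3 by itself and carries a drawn stereocentre.

The drawing leaves things open, and I take them in turn. Which group sits opposite which phosphorus? On Pd3, C5 lies opposite P2 at the start and C6 opposite P4 at the end; forms with the ligands rearranged were not computed. Must the alkene turn before it reacts? The alkene starts in the plane of the other ligands, so no turn from an upright form is in the barrier. What becomes of the aryl ring on the metal? The ring that moved stays on Pd3 at the end, side-on through C5 and its neighbour.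

Now the shape at the three points. How far along is the new bond? At the start C5-C1 is 2.62 Å, at the saddle point 2.08 Å, at the end 1.52 Å. Does the aryl carbon let go of the metal on the way up? Pd3-C5 passes from 2.07 Å at the start to 2.13 Å at the saddle. What does the methylene carbon do on the metal? At the transition state Pd3-C1 comes to 2.32 Å; it is 2.34 Å at the start and 2.72 Å at the end. What happens inside the alkene? At the start C6-C1 is 1.36 Å, at the transition state 1.42 Å, at the end 1.53 Å. And the carbon bearing the nitrile? At the transition state Pd3-C6 is 2.15 Å, at the end 2.09 Å. Do the phosphorus atoms feel any of this? At the start Pd3-P2 is 2.36 Å, at the transition state 2.30 Å, at the end 2.24 Å. Pd3-P4 goes from 2.26 Å at the start to 2.29 Å at the saddle point and to 2.35 Å at the end.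

I have the shape. What remains is the cost of the step. OrbMol v2 was fitted to ωB97M-V/def2-TZVPD, and a small network trained at that level on like steps corrected its electronic energies. I take the numbers in order. Gas-phase electronic energy is meant, counted from the starting form. I read a climb of 4.3 kcal/mol to the saddle point. The path was followed from a single starting conformer. The step ends 28.3 kcal/mol below its start. That leaves a return barrier of 32.6 kcal/mol. The remaining steps of the cycle were left out.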